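`COC[C:2](COC)=[C:1]=O.[CH:3]#[CH:4]>>COC[C:2]1(COC)[C:1](=O)[CH:3]=[CH:4]1`

`O=[C:1]=[C:2](C(F)(F)F)C(F)(F)F.[CH:3]#[CH:4]>>O=[C:1]1[C:2](C(F)(F)F)(C(F)(F)F)[CH:4]=[CH:3]1`

One class holds both reactions shown: taken from left to right as drawn, either one is a [2+2] cycloaddition of a ketene with an alkyne to a cyclobutenone.

The single change between the two structures is the pair of groups on C2: the methoxymethyl member carries two methoxymethyl groups there, and the trifluoromethyl member carries two trifluoromethyl groups. The left-hand side of each reaction holds two molecules. One is the ketene, in which C1 bears the oxygen and is doubly bonded to C2. The other is acetylene, with a triple bond between C3 and C4. The right-hand side of each holds one molecule, the cyclobutenone, with a ring of four carbons. Going round that ring, the atoms are C1, C2, C4 and C3. Two bonds form, C2-C4 and C1-C3, and these are the bonds that the right-hand side has and the left-hand side lacks. The double bond C2-C1 drops to a single bond. The triple bond C3-C4 is a double bond on the right-hand side. The changed groups sit directly on C2, one of the atoms whose bonds change. On the left-hand side, C2 holds them next to C1. On the right-hand side, C2 holds them next to both C1 and C4, and it now has four single bonds.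

Lower means further towards the negative; at 1.0 kcal/mol or less apart, two reaction energies are too close to call; one definition serves both members: right-hand side less left-hand side, taken between the separate, relaxed molecules of the two sides; the structures of reactants and products were optimised once, in the gas phase, and both media use them; the reaction energies compared are electronic ones, from the single level B3LYP-D3(BJ)/def2-SVP.

In the gas phase the reaction energy of the methoxymethyl member is -44.3 kcal/mol and that of the trifluoromethyl member -45.4 kcal/mol: a difference of 1.1 kcal/mol, and the trifluoromethyl member lies lower.

The reaction energies in a conductor-like polarizable continuum model of acetonitrile are -43.3 kcal/mol (the methoxymethyl member) and -45.4 kcal/mol (the trifluoromethyl member): the trifluoromethyl member is lower in reaction energy by 2.1 kcal/mol.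

The difference, the trifluoromethyl member's reaction energy less the methoxymethyl member's, is itself a reaction energy: that of a formal exchange, the trifluoromethyl member's reaction run forwards and the methoxymethyl member's run backwards.

The step from the gas phase to the conductor-like model of acetonitrile changes the reaction energy of the methoxymethyl member by +1.0 kcal/mol and that of the trifluoromethyl member by 0.0 kcal/mol; the difference reads -1.1 kcal/mol in the gas phase and -2.1 kcal/mol in the conductor-like model of acetonitrile and so changes by 1.0 kcal/mol.

In this class, where 63 pairs of 55 reactions are counted, a reaction energy shifts by 0.8 kcal/mol in the median, a difference by 0.6 kcal/mol (sizes only); eight in ten differences change by 1.8 kcal/mol at most; ranking is possible in the gas phase for 57 pairs: in the conductor-like model of acetonitrile the ranking comes out the same in 54, opposite in none, too close to call in 3; this pair was itself counted.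

If the pair is a new one of this class, carry the difference in the gas phase over unchanged; eight times out of ten the difference in the conductor-like model of acetonitrile lies within 1.8 kcal/mol of that; in 54 of the 57 ranked pairs the lower member stays the same; one reaction energy alone shifts by 0.8 kcal/mol in the median, more than the 0.6 kcal/mol of a difference but short of double; whether the continuum model is right in itself, these counts do not say.

Carried over unchanged, this pair's difference would be off by 1.0 kcal/mol, within the 1.8 kcal/mol allowed; and the trifluoromethyl member keeps the lower reaction energy from the gas phase to the conductor-like model of acetonitrile.

How often such an estimate holds was counted on some computed cases of the class; for further cases it may hold less often.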